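`[CH2:3]=[CH:4][CH:5]=[O:2].CCO[CH:9]=[CH2:1]`

How far along its path does the saddle point lie in this step between acrolein and ethyl vinyl ether, and does it go with the rest of its class?

Start with the ring of atoms in which the bonds change. At the saddle point six reacting atoms form that ring, C3, C4, C5, O2, C1 and C9, and its shape is the exo one. The reaction as drawn carries those labels: `[CH2:3]=[CH:4][CH:5]=[O:2].CCO[CH:9]=[CH2:1]>>CCO[C@H:9]1[CH2:3][CH:4]=[CH:5][O:2][CH2:1]1`.

As drawn, from left to right, this step is a hetero-Diels-Alder reaction of a heterodiene with an alkene.

The heterodiene is `[CH2:3]=[CH:4][CH:5]=[O:2]`, acrolein, and its chain of four heavy atoms runs C3, C4, C5, O2. C3 is a methylene end, joined by a double bond to C4, which bears one hydrogen. C4 is joined by a single bond to C5. C5 bears one hydrogen and a double bond to O2, and this makes the end of the chain an aldehyde group. The alkene is `[CH2:1]=[CH:9]OCC`, ethyl vinyl ether, with its double bond between C9 and C1. C1 is a methylene end that bears two hydrogens. C9 bears one hydrogen and the ethoxy group, attached through the ether oxygen, which has no label and stays as it is.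

Now the bonds. Two bonds form. C3-C9 forms between the methylene end of the heterodiene and the alkene carbon that bears the ethoxy group. O2-C1 forms between the oxygen of the aldehyde group and the methylene end of the alkene. Along the chain of the heterodiene, C3-C4 drops to a single bond, C4-C5 rises to a double bond, and C5-O2 drops to a single bond. In the alkene, C9-C1 drops to a single bond.

The product is `CCO[C@H:9]1[CH2:3][CH:4]=[CH:5][O:2][CH2:1]1`, a ring of six atoms with one oxygen in it. Read round it: C9, C3, C4, C5, O2, C1 and back to C9. The one double bond in this ring stands between C4 and C5, with O2 attached to C5. C3 and C1 are methylene groups of the ring, one on each side of C9. C9 keeps its hydrogen and its ethoxy group, and it is the one stereocentre of the product as drawn.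

A bond's progress is the share made of its change in Wiberg bond order from end to end of the path; the energies, electronic, in the gas phase, at B3LYP-D3(BJ)/def2-SVP, count from the complex of the two partners. 28.9 kcal/mol is the barrier, -20.7 kcal/mol the reaction energy. At the saddle point C3-C9 measures 2.05 Å (bond order 0.47) and O2-C1 measures 2.03 Å (bond order 0.39). On the mean the two forming bonds have come 45% of their way at the saddle point; the 165 steps of its class computed alike show a median of 35%, eight of ten between 28% and 42%: this step lies over the upper end of that span. Cut in two at their median reaction energy, -29.0 kcal/mol, these steps part so: the more downhill half has its saddle points at a median of 30%, the other half at 39%: in this class the bonds have come less far at the saddle points of the more downhill steps; this step is of the less downhill half. Over 87 classes computed alike the classes' saddle points lie at a median of 27% in the most downhill third of the classes, by their median reaction energies (-107.9 kcal/mol to -31.5 kcal/mol), of 39% in the middle third and of 51% in the third at the uphill end (-9.5 kcal/mol to +39.7 kcal/mol); this step's class, at -29.0 kcal/mol, stands in the middle third; for related steps textbooks know this direction, the more downhill the earlier the saddle point, as the Hammond postulate. Over the steps of this step's class the bond in C3-C9's place is the further along at the saddle point in 63 of every 100, the one in O2-C1's place in 0; in 37 the two are level or no call can be made; for this step no call can be made.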